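`C/[CH:8]=[CH:4]/[CH:5]=[CH:6]/C.C1CC[C:2](=[S:1])C1`

What do the two sides of this step hold, atom by atom? A methyl group sits on each end of the open-chain diene, on C8 and on C6, and C2 of the thioketone carries the two methylene ends of a cyclopentane ring, with S1 as its other partner. The reaction as drawn is `C/[CH:8]=[CH:4]/[CH:5]=[CH:6]/C.C1CC[C:2](=[S:1])C1>>C[C@@H:8]1[CH:4]=[CH:5][C@H:6](C)[S:1][C:2]12CCCC2`. The step drawn here, read from left to right, is a hetero-Diels-Alder reaction of a diene with a thiocarbonyl compound. On the left stand the diene `C/[CH:8]=[CH:4]/[CH:5]=[CH:6]/C`, with both of its carbon-carbon double bonds drawn trans, and the thioketone `[S:1]=[C:2]1CCCC1`. On the right stands one molecule, `C[C@@H:8]1[CH:4]=[CH:5][C@H:6](C)[S:1][C:2]12CCCC2`: a six-membered ring of one sulfur and five carbons, sharing one carbon with a cyclopentane ring. Two bonds are new on the product side: C8-C2 and C6-S1. C8-C4 drops to a single bond, C5-C6 drops to a single bond, and C2-S1 drops to a single bond, while C4-C5 rises to a double bond. In the product, C8 and C6 each bear one hydrogen and one methyl group, and each is drawn with a defined configuration. C2 has C8, S1 and the two methylene ends as its four neighbours. One set of geometries, optimised at B3LYP-D3(BJ)/def2-SVP, serves both levels; a reaction energy is the difference between the separate, relaxed molecules of the two sides; electronic energies in the gas phase are used throughout. This step's reaction energy reads -33.0 kcal/mol at B3LYP-D3(BJ)/def2-SVP and -36.1 kcal/mol at ωB97M-V/def2-TZVP; the shift is -3.1 kcal/mol. Among the 160 steps counted for this class, shifts run from -5.9 kcal/mol to -1.6 kcal/mol in eight cases of ten, with a median of -3.8 kcal/mol; this step is among those counted and lies inside that span. With a further step of this class in hand, take 3.8 kcal/mol off its reaction energy at B3LYP-D3(BJ)/def2-SVP to estimate the one at ωB97M-V/def2-TZVP, allowing 2.2 kcal/mol, that span's farthest reach from its median; the margin is on the shift between the two levels alone, not on how accurate either level is; a margin of more than half the median (2.2 kcal/mol on 3.8 kcal/mol) leaves the sign of the shift settled in eight cases of ten and its size open between -5.9 kcal/mol and -1.6 kcal/mol: what carries over is which way, not how far. For this step the rule yields -33.0 kcal/mol less 3.8 kcal/mol, that is -36.8 kcal/mol, against -36.1 kcal/mol at ωB97M-V/def2-TZVP, 0.7 kcal/mol away, inside the margin; taken over unchanged, the value at B3LYP-D3(BJ)/def2-SVP would lie 3.1 kcal/mol from the one at ωB97M-V/def2-TZVP.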